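Start from the drawings. In `C[CH:2]=[N+:3]=[N-:9]` the carbon C2 carries one methyl group and one hydrogen. It is bonded to N3, which is bonded to the terminal N9. C2 and N9 are the two ends of this three-atom chain, and each end has to find a new partner. In `CC(=O)O[CH:4]=[C:6](C)C` the double bond runs between C4 and C6. C4 holds one hydrogen and the acetate oxygen, with the ester carbonyl one atom further out. C6 holds two methyl groups and no hydrogen.

So there are two ways to pair the ends. On paths 1 and 2, C2-C4 forms and N9-C6 forms, as in `C[CH:2]=[N+:3]=[N-:9].CC(=O)O[CH:4]=[C:6](C)C>>CC(=O)O[C@@H:4]1[C@@H:2](C)[N:3]=[N:9][C:6]1(C)C`. On paths 3 and 4, C2-C6 forms and N9-C4 forms, as in `C[CH:2]=[N+:3]=[N-:9].CC(=O)O[CH:4]=[C:6](C)C>>CC(=O)O[C@@H:4]1[N:9]=[N:3][C@H:2](C)[C:6]1(C)C`. In all four, C4-C6 drops to a single bond and so does C2-N3, and the product is a five-membered ring. Within each pair the bonds coincide, and the paths go by their names. Path 1 leads to `CC(=O)O[C@@H:4]1[C@@H:2](C)[N:3]=[N:9][C:6]1(C)C` and path 2 leads to `CC(=O)O[C@H:4]1[C@@H:2](C)[N:3]=[N:9][C:6]1(C)C`, two rings that differ in the configuration drawn at C4. Path 4 leads to `CC(=O)O[C@@H:4]1[N:9]=[N:3][C@H:2](C)[C:6]1(C)C` and path 3 leads to `CC(=O)O[C@@H:4]1[N:9]=[N:3][C@@H:2](C)[C:6]1(C)C`, two rings that differ in the configuration drawn at C2.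

From the structures one would expect the acetoxy oxygen to raise the electron density at C6. That should invite C2 to bond there, on paths 3 and 4. The forecaster reasoned that this preference would be weak, since the lone pair of the ester oxygen would be partly tied up with the carbonyl. The forecaster expected a penalty on the other side: forming C2-C6 would push a methyl-bearing carbon onto a carbon with two methyl groups. The forecaster reasoned that paths 1 and 2 would avoid this, with the slim N9 going to C6 and C2 going to the lightly substituted C4. The forecaster judged that this relief would outweigh the electronic preference, so paths 1 and 2 should sit below paths 3 and 4. The forecaster pictured the methyl on C2 and the acetoxy group on C4 on opposite faces of the ring in paths 1 and 3. The forecaster pictured the two groups on the same face in paths 2 and 4. The forecaster expected that the opposite-face approaches would be cheaper. The forecaster judged that the choice of bonds would be the larger effect. The forecaster expected that the barriers would rise in the order path 1, path 2, path 3, path 4.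

Energies are given in electronic energy at ωB97M-V/def2-TZVP//B3LYP-D3(BJ)/def2-SVP in the gas phase, unless something else is named, and a barrier is counted from the separated molecules. The blind forecast that the barriers would rise in the order path 1, path 2, path 3 and path 4 holds as far as the calculation tells them apart: in rising order of the barrier in electronic energy above the separated molecules at ωB97M-V/def2-TZVP//B3LYP-D3(BJ)/def2-SVP in the gas phase: path 1, 14.8 kcal/mol, and path 2, 15.7 kcal/mol, about the same; path 3, 19.8 kcal/mol, and path 4, 19.8 kcal/mol, about the same.

Next the saddle points, where in each path the reacting atoms form a ring of five atoms. By bond order is meant the Wiberg bond order in the IAO basis, at B3LYP-D3(BJ)/def2-SVP.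

Path 1 shows C2-C4 at 2.24 Å and N9-C6 at 2.29 Å at the transition state of path 1. There, C2-C4 has covered 35% of the way to its product bond order, and N9-C6 has covered 29% of the way to its product bond order.

Path 4, with the other pairing, shows C2-C6 at 2.26 Å and N9-C4 at 2.27 Å at the transition state of path 4. There, C2-C6 has covered 36% of the way to its product bond order, and N9-C4 has covered 31% of the way to its product bond order.

Path 2 shows C2-C4 at 2.27 Å and N9-C6 at 2.26 Å at the transition state of path 2. There, C2-C4 has covered 35% of the way to its product bond order, and N9-C6 has covered 30% of the way to its product bond order. C2-C4 and N9-C6 are about equally far along at the transition state of path 2.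

Path 3 shows C2-C6 at 2.24 Å and N9-C4 at 2.30 Å at the transition state of path 3. There, C2-C6 has covered 36% of the way to its product bond order, and N9-C4 has covered 30% of the way to its product bond order. The transition state is early in all four paths.

Now the two paths that share C2-C4, set side by side: the barrier in electronic energy above the separated molecules at ωB97M-V/def2-TZVP//B3LYP-D3(BJ)/def2-SVP in the gas phase of path 1 and that of path 2 lie 0.9 kcal/mol apart, which counts as about the same. Path 1 and path 2 lie too close to name a winner. Across the fork, the barrier in electronic energy above the separated molecules at ωB97M-V/def2-TZVP//B3LYP-D3(BJ)/def2-SVP in the gas phase of path 1 lies 5.0 kcal/mol below that of path 4. For the remaining pair, the barrier in electronic energy above the separated molecules at ωB97M-V/def2-TZVP//B3LYP-D3(BJ)/def2-SVP in the gas phase of path 1 lies 5.0 kcal/mol below that of path 3. The series as a whole has a range of 5.0 kcal/mol between the lowest and the highest value of the barrier in electronic energy above the separated molecules at ωB97M-V/def2-TZVP//B3LYP-D3(BJ)/def2-SVP in the gas phase in the series.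

For comparison, path 1 comes to a barrier of 11.3 kcal/mol in electronic energy above the separated molecules at B3LYP-D3(BJ)/def2-SVP in the gas phase on path 1. Path 2 comes to a barrier of 11.9 kcal/mol in electronic energy above the separated molecules at B3LYP-D3(BJ)/def2-SVP in the gas phase on path 2. Path 3 comes to a barrier of 16.0 kcal/mol in electronic energy above the separated molecules at B3LYP-D3(BJ)/def2-SVP in the gas phase on path 3. Path 4 comes to a barrier of 15.8 kcal/mol in electronic energy above the separated molecules at B3LYP-D3(BJ)/def2-SVP in the gas phase on path 4.

Last, the rings themselves: in rising order of the reaction energy in electronic energy between the separate, relaxed molecules of the two sides at ωB97M-V/def2-TZVP//B3LYP-D3(BJ)/def2-SVP in the gas phase: path 2, -43.0 kcal/mol, and path 1, -42.8 kcal/mol, about the same; path 4, -40.1 kcal/mol, and path 3, -39.2 kcal/mol, about the same.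

Does the reaction energy go along with the barrier here?

Among the four paths, in every pair that differs in both, the lower barrier in electronic energy above the separated molecules at ωB97M-V/def2-TZVP//B3LYP-D3(BJ)/def2-SVP in the gas phase goes with the lower reaction energy between the separate, relaxed molecules of the two sides.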